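When someone quotes me a barrier, I go to the drawing before I look at the number: `Nc1c2c([nH]c(C[C@H](CO)O)n2)[n:5]cn1.[CH2:7](c1ccc(cc1)F)[Br:1]>>Fc1ccc(cc1)[CH2:7][n+:5]1cnc(c2nc(C[C@@H](O)CO)[nH]c12)N.[Br-:1]`. In the substrate, N5 is a ring nitrogen with no hydrogen on it. It sits in the six-membered ring between a carbon bearing one hydrogen and a fusion carbon, and that fusion carbon also carries the hydrogen-bearing nitrogen of the five-membered ring. The amino group stands on the six-membered ring, and the side chain with its two hydroxyl groups stands on the five-membered ring. In the fluorobenzyl bromide, C7 is a methylene group holding Br1 and the fluorinated benzene ring. Between the two sides, N5-C7 forms and C7-Br1 breaks. In the product, N5 carries the fluorobenzyl group and a formal positive charge, and Br1 is bromide. What happens here is an SN2 attack on an alkyl halide by a pyridine-type nitrogen.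

How high is the barrier of this step? And when one saddle point can be quoted in different kinds of energy and from different zeros, what does each quote stand for?

Barriers count from the separate molecules, in gas-phase electronic energy, except where stated. The source of both energies and geometries is OrbMol v2, which is a neural network potential. The calculation finds a 23.7 kcal/mol barrier in electronic energy above the separate molecules. One starting conformer stands behind the barrier.

The next kind of energy here is free energy, with its low modes treated after Grimme. That treatment places each vibration between an oscillator and a free rotor, and the softer the vibration, the closer to the rotor. The same saddle point then carries a 38.0 kcal/mol barrier in free energy (Grimme's treatment of low modes, at 298 K and 1 atm) above the separate molecules. The barrier counted from the isolated molecules grows by 14.3 kcal/mol once free energy replaces electronic energy.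

Two molecules meet in this step, and that brings up the last question: from where is the barrier counted? The computed alternative is a 32.6 kcal/mol barrier in electronic energy above the complex of both partners. The electronic barrier is 8.9 kcal/mol higher from the two partners' complex than from the isolated molecules. In free energy, the saddle point shows a 33.1 kcal/mol barrier in free energy above the complex of the two partners. The potential was built to copy ωB97M-V with def2-TZVPD.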